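Let's start with what you can read off the drawing: `COCc1cccc[c:6]1[O:7][C:3](SC)=[S:2]>>COCc1cccc[c:6]1[S:2][C:3](SC)=[O:7]`. Which groups sit at the reacting atoms? C6 is a carbon of a benzene ring, and the ring carbon next to it carries a methoxymethyl side chain. O7 stands on C6 and links it to C3. C3 carries a methylthio group and a double bond to S2. You now have a chain of three atoms, O7, C3 and S2, attached to the ring.

Compare the two sides. What changes? C6-S2 forms and C6-O7 breaks. O7-C3 rises to a double bond, and C3-S2 drops to a single bond. The methylthio group stays on C3, and the side chain stays on the ring.

As drawn, from left to right, this step is a 1,3 shift of an aryl group from oxygen to sulfur in O-aryl thiono compounds.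

That leaves you with three questions. How high is the saddle point between these two structures? Does its height stay the same when you keep the geometries and change the level? And where does the step end?

Before we put any energy on the board, here is the convention: energies are given in electronic energy at ωB97M-V/def2-TZVP//B3LYP-D3(BJ)/def2-SVP in the gas phase and a barrier is counted from the reactant at its lowest located minimum, unless something else is named.

For the saddle point between `COCc1ccccc1OC(=S)SC` and `COCc1ccccc1SC(=O)SC`, the calculation finds a 41.6 kcal/mol barrier at ωB97M-V/def2-TZVP//B3LYP-D3(BJ)/def2-SVP in the gas phase, in electronic energy, above the reactant at its lowest located minimum.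

Is that the only number you can quote for this barrier? Keep the structures and change the level. One set of structures, the saddle point and the minima on both sides as optimised at B3LYP-D3(BJ)/def2-SVP, gives a barrier in electronic energy above the reactant at its lowest located minimum in the gas phase of 40.7 kcal/mol at B3LYP-D3(BJ)/def2-SVP, 39.3 kcal/mol at B3LYP/6-31G(d), 44.0 kcal/mol at M06-2X/6-311+G(d,p), 42.3 kcal/mol at ωB97X-D/def2-TZVP and 41.6 kcal/mol at ωB97M-V/def2-TZVP.

How far does each level sit from the level of the geometries themselves? Take them one at a time. In electronic energy in the gas phase, the change from B3LYP-D3(BJ)/def2-SVP to B3LYP/6-31G(d)//B3LYP-D3(BJ)/def2-SVP lowers the barrier, counted from the reactant at its lowest located minimum, by 1.4 kcal/mol. Next, in electronic energy in the gas phase, the change from B3LYP-D3(BJ)/def2-SVP to M06-2X/6-311+G(d,p)//B3LYP-D3(BJ)/def2-SVP raises the barrier, counted from the reactant at its lowest located minimum, by 3.3 kcal/mol. Then, in electronic energy in the gas phase, the change from B3LYP-D3(BJ)/def2-SVP to ωB97X-D/def2-TZVP//B3LYP-D3(BJ)/def2-SVP raises the barrier, counted from the reactant at its lowest located minimum, by 1.6 kcal/mol.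

Where does the step lead, then? Look at the two ends of the path.

The step has a -12.4 kcal/mol reaction energy at B3LYP-D3(BJ)/def2-SVP in the gas phase, in electronic energy, between the minima at the two ends of the path.

The step shows a -14.3 kcal/mol reaction energy at ωB97M-V/def2-TZVP//B3LYP-D3(BJ)/def2-SVP in the gas phase, in electronic energy, between the minima at the two ends of the path.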